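`CC(=O)[N-:9][N+:6](C)=[CH2:8].C[C:3]#[CH:5]>>CC(=O)[N:9]1[N:6](C)[CH2:8][CH:5]=[C:3]1C`

`CC(=O)[N-:9][N+:6](C)=[CH2:8].OC[C:3]#[CH:5]>>CC(=O)[N:9]1[N:6](C)[CH2:8][CH:5]=[C:3]1CO`

Taken from left to right as drawn, the one reaction is a 1,3-dipolar cycloaddition of an azomethine imine to an alkyne and so is the other.

The hydroxymethyl member differs from the methyl member at one place: a hydroxyl group stands in place of one hydrogen of the methyl group on C3. On the left-hand side of each reaction stand two molecules. One is the azomethine imine, the same in both members: N6 carries the positive formal charge, a methyl group and a double bond to the methylene carbon C8, and N9 carries the negative formal charge and an acetyl group. The other is a terminal alkyne, with its triple bond between C3 and the hydrogen-bearing C5. On the right-hand side stands one molecule, a five-membered ring with no formal charges. Two bonds are new on that side: C8-C5 forms and N9-C3 forms. No bond between two atoms is lost. C8-N6 drops to a single bond, and C5-C3 drops to a double bond. The changed group stands on C3 on both sides, so it sits directly on an atom whose bonds change: on the left on an alkyne carbon, on the right on the ring carbon bonded to N9 and doubly bonded to C5. Its hydroxyl oxygen is attached to the carbon of that group, and that carbon is the one bonded to C3.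

The four reaction energies are electronic energies, computed for the gas phase; the structures of reactants and products were optimised once, at B3LYP-D3(BJ)/def2-SVP, and both levels use them; reaction energies are ranked with their signs, the more negative being the lower, and not ranked at 1.0 kcal/mol or less apart; for both members the reaction energy is taken between the separate, relaxed molecules of the two sides, right-hand side less left-hand side.

For the reaction energy at B3LYP/def2-SVP the calculation returns -56.6 kcal/mol for the methyl member and -64.0 kcal/mol for the hydroxymethyl member; the two differ by 7.4 kcal/mol, with the hydroxymethyl member the lower.

At B3LYP-D3(BJ)/def2-SVP the methyl member shows a reaction energy of -64.1 kcal/mol, the hydroxymethyl member one of -72.2 kcal/mol: a difference of 8.1 kcal/mol, and the hydroxymethyl member lies lower.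

The difference, the hydroxymethyl member's reaction energy less the methyl member's, is itself a reaction energy: that of a formal exchange, the hydroxymethyl member's reaction run forwards and the methyl member's run backwards.

Putting B3LYP-D3(BJ)/def2-SVP in place of B3LYP/def2-SVP shifts the methyl member's reaction energy by -7.5 kcal/mol and the hydroxymethyl member's by -8.2 kcal/mol; the difference between the two changes by 0.7 kcal/mol, from -7.4 kcal/mol to -8.1 kcal/mol.

For 79 pairs from 92 reactions of the class, this change of level shifts a reaction energy by 7.5 kcal/mol and the difference within a pair by 0.7 kcal/mol, median sizes; in eight pairs out of ten the difference changes by at most 1.0 kcal/mol; a lower member is named at B3LYP/def2-SVP in 63 pairs; at B3LYP-D3(BJ)/def2-SVP that member stays lower in 55, gives way in none, and the call is too close in 8; this pair was itself counted.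

If the pair is a new one of this class, no correction is applied: the difference at B3LYP/def2-SVP is taken over at B3LYP-D3(BJ)/def2-SVP, and eight times out of ten that misses by 1.0 kcal/mol or less; in 55 of the 63 ranked pairs the lower member stays the same; single reaction energies are shifted at least twice as much, 7.5 kcal/mol against 0.7 kcal/mol in the median; the counts compare one setting with the other and give no verdict on either level.

For this pair the rule is off by 0.7 kcal/mol, a miss within the 1.0 kcal/mol that covers eight pairs in ten; at B3LYP/def2-SVP as at B3LYP-D3(BJ)/def2-SVP, the lower reaction energy belongs to the hydroxymethyl member.

How often such an estimate holds was counted on some computed cases of the class; for further cases it may hold less often.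

On the same geometries the more reliable ωB97M-V/def2-TZVP gives reaction energies of -62.7 kcal/mol for the methyl member and -68.9 kcal/mol for the hydroxymethyl member.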